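Two bonds have to be made in `O=C1CC[N+:3](=[CH2:9])[N-:4]1.C/[CH:8]=[CH:2]\OC(F)(F)F>>C[C@H:8]1[CH2:9][N:3]2CCC(=O)[N:4]2[C@H:2]1OC(F)(F)F`: C9-C8 and N4-C2. The step drawn here, read from left to right, is a 1,3-dipolar cycloaddition of an azomethine imine to an alkene. One reactant is a five-membered ring built from N3, N4, a carbonyl carbon and two methylene carbons. N4 is bonded to the carbonyl carbon and carries the formal negative charge. N3 carries the formal positive charge and holds C9, a methylene end outside the ring, by a double bond. The other reactant has its double bond between C8 and C2. C8 bears a methyl group, C2 bears the oxygen of a trifluoromethoxy group, and these two substituents stand cis across the double bond as drawn. In the product, C9-N3 drops to a single bond and C8-C2 drops to a single bond. Neither nitrogen carries a formal charge there. A new five-membered ring runs through C8, C9, N3, N4 and C2, and it shares both nitrogen atoms with the ring of the first reactant, giving a fused bicycle. C8 and C2 are drawn as stereocentres in the product. The transition state of this step is exo, with the methyl group as the reference group. A barrier is counted from the separated molecules; barriers are told in electronic energy, at B3LYP-D3(BJ)/def2-SVP; the geometries are those optimised in the gas phase, and a solvent model enters by single-point energies on them. This step has a barrier of 6.3 kcal/mol in the gas phase and one of 8.2 kcal/mol in a conductor-like polarizable continuum model of toluene: a change of +1.9 kcal/mol. Among the steps counted for the class, 222 in all, the barrier shifts by a median of +1.6 kcal/mol, in eight of ten steps by +0.8 kcal/mol to +2.6 kcal/mol; this step is one of the counted; it lies within that span. Where a further step of this class comes in, to get the barrier in the conductor-like model of toluene, add 1.6 kcal/mol to the one in the gas phase, the margin being 1.0 kcal/mol, the span's greatest distance from the median; the margin is as wide as the shift scatters in the class and says nothing of a model's accuracy; more than half of the median shift is margin here (1.0 kcal/mol of 1.6 kcal/mol): the direction carries to a further step, the size much less so. Worked through for this step, 6.3 kcal/mol plus 1.6 kcal/mol equals 7.9 kcal/mol; the calculation in the conductor-like model of toluene gives 8.2 kcal/mol, so that 0.3 kcal/mol lies between the two, inside the margin; without the 1.6 kcal/mol of the rule the gap is 1.9 kcal/mol.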